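`[BH3-:7][NH3+:4].Fc1cc(F)cc([N:3]=[CH2:9])c1>>[BH2:7][NH2:4].Fc1cc(F)cc([NH:3][CH3:9])c1`

`[BH3-:7][NH3+:4].Cc1ccc([N:3]=[CH2:9])cc1>>[BH2:7][NH2:4].Cc1ccc([NH:3][CH3:9])cc1`

Each of the two reactions drawn here, read from left to right, is a transfer of two hydrogens from an amine borane to an imine.

The only thing that differs between the two drawings is the aryl group on N3: the 3,5-difluorophenyl member has a benzene ring with a fluorine at each of the two meta positions, the 4-methylphenyl member a benzene ring with a methyl group at the para position. That ring is bonded directly to N3, an atom that picks up a new bond in the reaction; the fluorines and the methyl group themselves stand further off, out on the ring. The rest of the drawing is common to both members. The amine borane is B7 joined to N4, with three hydrogens on each atom, a formal negative charge on B7 and a formal positive charge on N4. The imine has a terminal methylene, C9, doubly bonded to N3. H4 leaves N4 and H7 leaves B7: H4-N4 and B7-H7 break, H4-N3 and H7-C9 form, and C9-N3 drops to a single bond. The products are the neutral aminoborane, with two hydrogens left on each of B7 and N4, and a secondary aryl amine, where N3 carries the former H4 and C9 is now a methyl carbon.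

The energies at both levels rest on the geometries optimised at B3LYP-D3(BJ)/def2-SVP; gaps of 1.0 kcal/mol or less are left uncalled; the zero of both barriers is the separated molecules; every barrier below is an electronic energy in the gas phase. For the 3,5-difluorophenyl member the barrier at M06-2X/def2-TZVP is 4.8 kcal/mol, for the 4-methylphenyl member it is 6.3 kcal/mol; between the two lies a gap of 1.5 kcal/mol, the 3,5-difluorophenyl member being the lower. At ωB97M-V/def2-TZVP, the 3,5-difluorophenyl member has a barrier of 7.2 kcal/mol and the 4-methylphenyl member one of 8.6 kcal/mol: the 3,5-difluorophenyl member has the lower one, by 1.4 kcal/mol. With the change of level the 3,5-difluorophenyl member's barrier moves by +2.4 kcal/mol and the 4-methylphenyl member's by +2.3 kcal/mol; the gap between the two, counted as the 4-methylphenyl member's barrier less the 3,5-difluorophenyl member's, changes from +1.5 kcal/mol to +1.4 kcal/mol, by 0.1 kcal/mol. Taking the counted pairs of the class together, 148 pairs of 122 reactions, the median size of a barrier's move is 1.8 kcal/mol, that of a gap's move 0.3 kcal/mol; 0.6 kcal/mol or less holds for eight of ten gaps; counted over the 90 pairs whose gap is called at M06-2X/def2-TZVP: the same order at ωB97M-V/def2-TZVP in 80, the other order in none, too close to call in 10; this pair is among those counted. As for a further pair of this class, carry the gap over from M06-2X/def2-TZVP to ωB97M-V/def2-TZVP unchanged and allow 0.6 kcal/mol, which covers eight cases of ten; a single barrier is another matter: its median move, 1.8 kcal/mol, is at least twice the gap's, 0.3 kcal/mol; how true either level is lies outside these numbers. With 0.1 kcal/mol, the move of this pair's gap lies within the 0.6 kcal/mol that eight of ten keep; the 3,5-difluorophenyl member has the lower barrier at M06-2X/def2-TZVP and at ωB97M-V/def2-TZVP alike: the order holds.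

How often such an estimate holds was counted on some computed cases of the class; for further cases it may hold less often.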